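Note to self, on what "the barrier" means for one saddle point. The step as drawn: `COC(=O)OC[C:1](C)=[O+:7][BH3-:5]>>COC(=O)OC[C@H:1](C)[O:7][BH2:5]`. C1 is the carbonyl carbon; it carries a methyl group and a methylene group, and the methylene links through oxygen to the methyl carbonate group. O7 sits between C1 and B5, with a formal plus charge on O7 and a formal minus charge on B5. B5 holds H5 and two other hydrogens. Reading across the arrow, H5-C1 forms, B5-H5 breaks and C1-O7 drops to a single bond. Both formal charges are gone on the right, and C1 carries four different groups there and is drawn with a defined configuration.

The step drawn here, read from left to right, is a hydride shift from boron to carbon in the Lewis adduct of a borane and a carbonyl compound.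

How high is the saddle point between these two ends? And when I write "the barrier", which number do I mean: how far does it move with the kind of energy, and how far with the level?

Convention for these notes: unless something else is named, an energy here is an electronic energy at ωB97M-V/def2-TZVP on geometries from B3LYP-D3(BJ)/def2-SVP in the gas phase, and a barrier is counted from the reactant at its lowest located minimum. On that footing the calculation finds a barrier in electronic energy above the reactant at its lowest located minimum at ωB97M-V/def2-TZVP//B3LYP-D3(BJ)/def2-SVP in the gas phase that comes to 14.5 kcal/mol.

Now the kinds of energy, one at a time. Zero-point energy comes next, with a barrier in electronic energy with zero-point energy above the reactant at its lowest located minimum at ωB97M-V/def2-TZVP//B3LYP-D3(BJ)/def2-SVP in the gas phase that comes to 13.5 kcal/mol. Beside it, going from electronic energy to electronic energy with zero-point energy at B3LYP-D3(BJ)/def2-SVP in the gas phase moves the barrier, counted from the reactant at its lowest located minimum, by 1.0 kcal/mol, which counts as about the same. For enthalpy I note a barrier in enthalpy above the reactant at its lowest located minimum at ωB97M-V/def2-TZVP//B3LYP-D3(BJ)/def2-SVP in the gas phase that comes to 13.4 kcal/mol. Beside that, going from electronic energy to enthalpy at B3LYP-D3(BJ)/def2-SVP in the gas phase lowers the barrier, counted from the reactant at its lowest located minimum, by 1.1 kcal/mol. Free energy brings a barrier in free energy (harmonic, 1 atm) above the reactant at its lowest located minimum at ωB97M-V/def2-TZVP//B3LYP-D3(BJ)/def2-SVP in the gas phase that comes to 13.2 kcal/mol. The matching shift: going from electronic energy to free energy (harmonic, 1 atm) at B3LYP-D3(BJ)/def2-SVP in the gas phase lowers the barrier, counted from the reactant at its lowest located minimum, by 1.3 kcal/mol. Treating the low modes separately gives a barrier in free energy (low modes after Grimme, 1 atm) above the reactant at its lowest located minimum at ωB97M-V/def2-TZVP//B3LYP-D3(BJ)/def2-SVP in the gas phase that comes to 13.5 kcal/mol. Again the matching shift: going from electronic energy to free energy (low modes after Grimme, 1 atm) at B3LYP-D3(BJ)/def2-SVP in the gas phase moves the barrier, counted from the reactant at its lowest located minimum, by 1.0 kcal/mol, which counts as about the same.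

The standard state of a free energy is the fixed pressure or concentration at which each species is taken to be present. Changing it for the harmonic treatment gives a barrier in free energy (harmonic, 1 M) above the reactant at its lowest located minimum at ωB97M-V/def2-TZVP//B3LYP-D3(BJ)/def2-SVP in the gas phase that comes to 13.2 kcal/mol. With the low modes treated separately, the calculation has a barrier in free energy (low modes after Grimme, 1 M) above the reactant at its lowest located minimum at ωB97M-V/def2-TZVP//B3LYP-D3(BJ)/def2-SVP in the gas phase that comes to 13.5 kcal/mol.

Next, the same geometries at other levels. The barrier in electronic energy above the reactant at its lowest located minimum in the gas phase, always with the saddle point and the minima on both sides as optimised at B3LYP-D3(BJ)/def2-SVP, comes to 16.6 kcal/mol at B3LYP-D3(BJ)/def2-SVP, 16.3 kcal/mol at B3LYP/6-31G(d), 15.8 kcal/mol at B3LYP-D3(BJ)/6-31G(d), 16.3 kcal/mol at ωB97X-D/def2-SVP and 14.5 kcal/mol at ωB97M-V/def2-TZVP. Measured against the level of the geometries, going from B3LYP-D3(BJ)/def2-SVP to B3LYP/6-31G(d)//B3LYP-D3(BJ)/def2-SVP, in electronic energy in the gas phase, moves the barrier, counted from the reactant at its lowest located minimum, by 0.3 kcal/mol, which counts as about the same. Likewise, going from B3LYP-D3(BJ)/def2-SVP to B3LYP-D3(BJ)/6-31G(d)//B3LYP-D3(BJ)/def2-SVP, in electronic energy in the gas phase, moves the barrier, counted from the reactant at its lowest located minimum, by 0.8 kcal/mol, which counts as about the same. And going from B3LYP-D3(BJ)/def2-SVP to ωB97X-D/def2-SVP//B3LYP-D3(BJ)/def2-SVP, in electronic energy in the gas phase, moves the barrier, counted from the reactant at its lowest located minimum, by 0.3 kcal/mol, which counts as about the same.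

The path ends at `BO[C@@H](C)COC(=O)OC`. The step has a -35.8 kcal/mol reaction energy in electronic energy between the minima at the two ends of the path at B3LYP-D3(BJ)/def2-SVP in the gas phase. It shows a -36.2 kcal/mol reaction energy in electronic energy between the minima at the two ends of the path at ωB97M-V/def2-TZVP//B3LYP-D3(BJ)/def2-SVP in the gas phase.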